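`Nc1ncnc2c1ncn2[C@@H]1O[C@H]([CH2:5][N:7]2[CH2:2][CH2:8][CH:1]([NH2:3])[CH2:4][CH2:6]2)[C@@H](O)[C@H]1O`

Start at the adenine end of the drawing, where a ring nitrogen carries the ribose ring. Walk around the sugar, past its hydroxyl groups, to the ring carbon that carries C5, a methylene. C5 is bonded to N7, and N7 closes a saturated ring through C2, C8, C1, C4 and C6, with N3 as an amino group on C1. The motion is a piperidine ring leaving its chair. The moving atoms are C2-C8-C1-C4-C6-N7, and the sugar and the adenine just hang off that ring at C5. Both energies and geometries were taken from OrbMol v2, a neural network potential. Before any of that output, though, came a forecast from the drawing alone.

The forecaster began from the familiar cost of taking a cyclohexane-like chair to a twist-boat, then trimmed it, since swapping a ring carbon for N7 made torsion cheaper and removed an axial hydrogen. The key feature was the starting chair: C5, a bulky sugar-bearing methylene, sat axial on N7, which marked this as the poorer chair, already strained by gauche contacts with axial hydrogens on the ring. Twisting was thought to relieve much of that strain and let the group on N7 swing to a roughly isoclinal position. With the start raised, both the barrier and the energy change were expected to shrink, the energy change more, as the transition state kept its eclipsing and only partly eased the contacts. N3 on C1 began equatorial and seemed to matter little, though in the twist-boat C1 and N7 came closer across the ring, and a weak hydrogen bond from N3 to the lone pair on N7 looked like a touch of extra stabilisation. Any hydrogen bond from a sugar hydroxyl to N7 was taken to survive with small changes.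

On to the calculation. The two minima are a chair and a twist-boat. In the chair, N3 on C1 is equatorial and C5 on N7 is axial. A chair with an axial group need not be the lower of the ring's two chairs. The total pucker of the ring is 0.55 Å in the chair, 0.56 Å at the saddle and 0.77 Å in the twist-boat. At the saddle point the angle sum at N7 comes to 337°; it is about 340° in the chair and about 335° in the twist-boat.

Energies are gas-phase electronic energy, measured from the starting form, unless said otherwise. The step carries an 11.5 kcal/mol barrier in electronic energy. The barrier rests on a single initial conformer. For the barrier in electronic energy the forecast came to 8.5 kcal/mol, 3.0 kcal/mol too low. The step ends 5.6 kcal/mol above its start in electronic energy. The guess for end minus start in electronic energy, 3.5 kcal/mol, proved 2.1 kcal/mol too low. The thermal correction gives 11.6 kcal/mol as the free energy of activation at 298 K (low modes after Grimme). In free energy at 298 K, the end minus the start is 5.6 kcal/mol. The potential aims to copy ωB97M-V with def2-TZVPD. The twist-boat faces a return barrier of 5.9 kcal/mol in electronic energy. The step ends before the inverted chair, which was not computed.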